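`[CH:9]#[N+:4][CH2-:3].C[C:1](C)=[CH:8]C=O`

Let me start with the drawings and commit to what they show. The nitrile ylide `[CH:9]#[N+:4][CH2-:3]` is the same in both reactions. Its methylene end is C3, and its other end is C9. The partner is an alkene with C1 and C8 as its two carbons. C1 carries two methyl groups in both partners. C8 carries one hydrogen in both. The difference sits on C8. In the formyl member the partner is `C[C:1](C)=[CH:8]C=O`, with the formyl group bonded to C8 through its carbon. In the acetoxy member the partner is `CC(=O)O[CH:8]=[C:1](C)C`, with the acetoxy group bonded to C8 through its oxygen. So the change stands directly on an atom that takes on a new bond.

I write out both reactions: `[CH:9]#[N+:4][CH2-:3].C[C:1](C)=[CH:8]C=O>>C[C:1]1(C)[CH:9]=[N:4][CH2:3][C@@H:8]1C=O` and `[CH:9]#[N+:4][CH2-:3].CC(=O)O[CH:8]=[C:1](C)C>>CC(=O)O[C@@H:8]1[CH2:3][N:4]=[CH:9][C:1]1(C)C`. C9-C1 forms. C3-C8 forms. C1-C8 drops to a single bond, and N4-C9 drops from a triple to a double bond. The drawn product has a five-membered ring.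

What should one group on C8 do? The forecaster reasoned that the methyl pair on C1 would be the same in both, and that only the electronic nature of the group on C8 would separate them. It pictured the nitrile ylide as an electron-rich dipole that would seek an alkene able to accept electrons. It thought the formyl group would pull electron density out of the alkene. It argued that the acetoxy group would act as an oxygen donor and would leave the double bond a poor partner for the dipole. The forecaster concluded that the formyl member would have the lower barrier. It also guessed a definite size for the gap.

Barriers are counted from the separated molecules; unless something else is named they are given in electronic energy, in the gas phase, at ωB97M-V/def2-TZVP//B3LYP-D3(BJ)/def2-SVP. On the order of the two members: the blind forecast that the formyl member would have the lower barrier holds: the barrier in electronic energy above the separated molecules at ωB97M-V/def2-TZVP//B3LYP-D3(BJ)/def2-SVP in the gas phase for the formyl member, 3.2 kcal/mol, is lower than that for the acetoxy member, 10.6 kcal/mol. The blind forecast of 4.0 kcal/mol for the gap by which the formyl member would lie below the other, both barriers taken in electronic energy above the separated molecules at ωB97M-V/def2-TZVP//B3LYP-D3(BJ)/def2-SVP in the gas phase, came out 3.4 kcal/mol too small.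

I fix the effect of the swap on C8 now. Going from the formyl group to the acetoxy group, the barrier in electronic energy above the separated molecules at ωB97M-V/def2-TZVP//B3LYP-D3(BJ)/def2-SVP in the gas phase of the acetoxy member lies 7.4 kcal/mol above that of the formyl member.

Now I look at each transition state, bond by bond. The bond orders are of Wiberg's kind, in the IAO basis, at B3LYP-D3(BJ)/def2-SVP. The group that was changed sits on C8. The bond to ask about now is C3-C8. The share of its change in bond order that C3-C8 has made at the transition state of the formyl member, 14%, is smaller than that at the transition state of the acetoxy member, 26%.

Then C9-C1, the bond at the carbon with the two methyl groups. The two members are about the same in the mean share of their change in bond order that the two forming bonds have made and the share of its change in bond order that C9-C1 has made, all at the transition state.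

How evenly do the two forming bonds change? The synchronicity at the transition state of the acetoxy member, 1.00, is larger than that at the transition state of the formyl member, 0.62. I take each member alone. At the transition state of the formyl member, C9-C1 is further along than C3-C8. C9-C1 and C3-C8 are about equally far along at the transition state of the acetoxy member. And the place on the path? The transition state is early in both members.

Where does the step end? The reaction energy in electronic energy between the separate, relaxed molecules of the two sides at ωB97M-V/def2-TZVP//B3LYP-D3(BJ)/def2-SVP in the gas phase for the acetoxy member, -75.8 kcal/mol, is lower than that for the formyl member, -71.5 kcal/mol.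

Back to the barriers for a moment: the barrier in electronic energy above the separated molecules at B3LYP-D3(BJ)/def2-SVP in the gas phase for the acetoxy member, 8.0 kcal/mol, is higher than that for the formyl member, 0.6 kcal/mol.

Does the progress of C3-C8 at the transition state go along with the barrier here?

In this pair the lower barrier in electronic energy above the separated molecules at ωB97M-V/def2-TZVP//B3LYP-D3(BJ)/def2-SVP in the gas phase goes with the smaller share of its change in bond order that C3-C8 has made at the transition state.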